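The reaction as drawn is `C[C:4]#[N+:3][S-:5].c1coc([CH:1]=[O:2])n1>>C[C:4]1=[N:3][S:5][C@H:1](c2ncco2)[O:2]1`. Partner A is `C[C:4]#[N+:3][S-:5]`, which bears N3, C4 and S5, and partner B is `[O:2]=[CH:1]c1ncco1`, which bears C1 and O2. In partner A, C4 carries a methyl group and is triple-bonded to N3, which is joined to S5; the formal positive charge stands on N3 and the formal negative charge on S5. In partner B, C1 is an aldehyde carbon, double-bonded to O2 and attached to an oxazole ring at the ring carbon that lies between the ring oxygen and the ring nitrogen. As drawn, from left to right, this step is a 1,3-dipolar cycloaddition of a nitrile sulfide to a carbonyl group.

Two bonds must form, C4-O2 and S5-C1, and the new ring of the product has five members. O2-C1 drops to a single bond, and C4-N3 is drawn double in the product. How long are the two forming bonds at the saddle point, and how far has each come? Which partner gives electrons, and what does it cost to bend each partner into shape?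

The optimised saddle point has 1.93 Å for C4-O2 and 2.57 Å for S5-C1 at the transition state. The product has C4-O2 at 1.37 Å at the product end of the path and S5-C1 at 1.89 Å. Charges are IAO charges and bond orders are Wiberg bond orders in the IAO basis, at B3LYP-D3(BJ)/def2-SVP. The bond order of C4-O2 at the transition state, 0.32, and that of S5-C1, 0.35, are about the same. The two old multiple bonds show a bond order of 2.23 for C4-N3 at the transition state and a bond order of 1.51 for O2-C1. The two forming bonds have made 34% of their change in bond order on average, and the calculation assigns a synchronicity of 0.93 at the transition state. The saddle point is early, and the path runs in one stage.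

As for the direction of electron flow, the gap from the HOMO of partner A to the LUMO of partner B at B3LYP-D3(BJ)/def2-SVP, 3.4 eV, is smaller than the gap from the HOMO of partner B to the LUMO of partner A at B3LYP-D3(BJ)/def2-SVP, 7.4 eV. In the same direction, partner A has given up 0.17 e of charge at the transition state.

The energies come next. The level is ωB97M-V/def2-TZVP//B3LYP-D3(BJ)/def2-SVP in the gas phase and the energies are given in electronic energy, unless something else is named; a barrier is counted from the complex of the two partners. Turning to the cost of deformation, the electronic distortion energy of partner A at B3LYP-D3(BJ)/def2-SVP in the gas phase, 19.7 kcal/mol, is larger than that of partner B, 6.6 kcal/mol. Set against it stands an electronic interaction energy of -28.1 kcal/mol between the two distorted partners at the transition state at B3LYP-D3(BJ)/def2-SVP in the gas phase.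

How high, then, is the barrier? The calculation gives a 10.3 kcal/mol barrier in electronic energy above the complex of the two partners at ωB97M-V/def2-TZVP//B3LYP-D3(BJ)/def2-SVP in the gas phase. And where does the step end? The path closes with a reaction energy in electronic energy between the minima at the two ends of the path at ωB97M-V/def2-TZVP//B3LYP-D3(BJ)/def2-SVP in the gas phase that comes to -30.5 kcal/mol.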